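The cyclobutenone `CO[C@H:8]1[CH:3]=[C:6](Cl)[C:1]1=O` is a four-membered ring of carbon atoms. C1 carries the carbonyl oxygen and is bonded within the ring to C6 and C8. C6 bears the chlorine and is joined by a double bond to C3, which bears a hydrogen. C8 is the one stereocentre of the ring: it carries the methoxy group and a hydrogen, and it links C3 to C1.

C1-C8 breaks in the opening of the ring. C3-C8 rises to a double bond, C1-C6 rises to a double bond, and C6-C3 drops to a single bond. No bond forms between atoms that are apart in the reactant. The chlorine stays on C6, the methoxy group stays on C8, and the carbonyl group on C1 becomes a ketene.

Both paths start from this one reactant and make these same bond changes. They go by the geometry of the new alkene. The Z-alkene path is `CO[C@H:8]1[CH:3]=[C:6](Cl)[C:1]1=O>>CO/[CH:8]=[CH:3]\[C:6](Cl)=[C:1]=O`, and the E-alkene path is `CO[C@H:8]1[CH:3]=[C:6](Cl)[C:1]1=O>>CO/[CH:8]=[CH:3]/[C:6](Cl)=[C:1]=O`. In the Z-alkene the methoxy group and C6 stand on the same side of C3-C8, and in the E-alkene they stand on opposite sides.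

The forecaster pictured two conrotatory openings that would differ in the sense of rotation at C8. It reasoned that the methoxy group would turn inward on the way to the Z-alkene and outward on the way to the E-alkene. The forecaster argued that an inward-turning methoxy group would push its lone pairs into the orbital developing along C1 and C8 and that this push would be repulsive. It reasoned that outward rotation would let those lone pairs overlap with the developing vacancy on the opposite face and would stabilise the transition state. The forecaster expected that inward rotation would also sweep the methoxy group toward C6 and the forming ketene, while outward rotation would send it into open space. It reasoned that the carbonyl on C1 would make the preference for outward rotation more pronounced. The forecaster expected that the E-alkene path would have the lower barrier and that the gap between the two paths would be a clear one.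

Unless something else is named, an energy here is an electronic energy at ωB97M-V/def2-TZVP on geometries from B3LYP-D3(BJ)/def2-SVP in the gas phase, and a barrier is counted from the reactant at its lowest located minimum. On the order of the two paths, the blind forecast that the E-alkene path would have the lower barrier holds: the barrier in electronic energy above the reactant at its lowest located minimum at ωB97M-V/def2-TZVP//B3LYP-D3(BJ)/def2-SVP in the gas phase on the E-alkene path, 27.2 kcal/mol, is lower than that on the Z-alkene path, 38.6 kcal/mol. The blind forecast of 6.0 kcal/mol for the gap by which the E-alkene path would lie below the other, both barriers taken in electronic energy above the reactant at its lowest located minimum at ωB97M-V/def2-TZVP//B3LYP-D3(BJ)/def2-SVP in the gas phase, came out 5.4 kcal/mol too small.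

Set side by side in the calculation, the barrier in electronic energy above the reactant at its lowest located minimum at ωB97M-V/def2-TZVP//B3LYP-D3(BJ)/def2-SVP in the gas phase of the Z-alkene path lies 11.4 kcal/mol above that of the E-alkene path. The E-alkene path is favoured over the Z-alkene path, of the paths computed.

Turning from the saddle points to the products, the reaction energy in electronic energy between the separate, relaxed molecules of the two sides at ωB97M-V/def2-TZVP//B3LYP-D3(BJ)/def2-SVP in the gas phase on the E-alkene path, 1.9 kcal/mol, and that on the Z-alkene path, 1.9 kcal/mol, are about the same.

Back at the saddle points, the questions concern the position along the path and the state of the breaking bond. The bond orders are of Wiberg's kind, in the IAO basis and the charges are IAO charges, at B3LYP-D3(BJ)/def2-SVP. The transition state is central in both paths. How far has C1-C8 come at each saddle point, and what do its two end atoms carry? The two paths are about the same in the share of its change in bond order that C1-C8 has made, the charge on C1 and the charge on C8, all at the transition state.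

Taken from the geometry calculation itself, the barrier in electronic energy above the reactant at its lowest located minimum at B3LYP-D3(BJ)/def2-SVP in the gas phase on the E-alkene path, 22.2 kcal/mol, is lower than that on the Z-alkene path, 32.6 kcal/mol.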